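Read the drawing before anything else: `CC(=O)[CH:5]=[N+:3]=[N-:1].CC(=O)N(C)C[C:8]#[CH:2]>>CC(=O)N(C)C[C:8]1=[CH:2][N:1]=[N:3][C@@H:5]1C(C)=O`. On the left, C5 carries one hydrogen and an acetyl group and is bonded to N3, the middle nitrogen of the diazo unit, which bears the formal plus charge. N1, the terminal nitrogen, bears the formal minus charge and no substituent. In the other partner C2 is the alkyne carbon with the hydrogen, and its neighbour C8 carries a methylene group. That methylene leads to an amide nitrogen with a methyl group and an acetyl group on it. No atom of that amide carries a label, nor does any atom of the acetyl group on C5. On the right, C5, N3, N1, C2 and C8 stand in one ring of five atoms, and both formal charges are gone. The drawing pairs C5 with C8 and N1 with C2, so C5-C8 forms and N1-C2 forms: two new bonds close the ring. C5-N3 drops to a single bond. C8-C2 is drawn triple on the left and double on the right.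

The step drawn here, read from left to right, is a 1,3-dipolar cycloaddition of a diazo compound to an alkyne.

A name is no evidence, so look at the numbers, and begin with what they mean. Unless something else is named, barriers are counted from the complex of the two partners and given in electronic energy, in the gas phase, at B3LYP-D3(BJ)/def2-SVP. The charges are IAO charges and the bond orders are of Wiberg's kind, in the IAO basis. The path runs in one stage.

Take a point on the path: how far apart do C5 and C8 stand, and N1 and C2? Once 26% of the stretch of the path in which the bonds change lies behind, the electronic energy at B3LYP-D3(BJ)/def2-SVP in the gas phase has come to 22.6 kcal/mol above the complex of the two partners; C5-C8 measures 2.36 Å (bond order 0.21), N1-C2 measures 2.27 Å (0.22).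

Where does the transition state lie? The transition state lies at 36% of the stretch of the path in which the bonds change. At the transition state the reacting atoms form a ring of five atoms, and the carbonyl group on C5 is s-trans: its oxygen stands on the side of its bond to C5 away from the double bond C5-N3.

How high does that saddle point stand? The calculation arrives at a barrier that comes to 23.8 kcal/mol above the complex of the two partners, in electronic energy at B3LYP-D3(BJ)/def2-SVP in the gas phase. Beside it stands a barrier that comes to 25.9 kcal/mol above the complex of the two partners, in electronic energy at ωB97M-V/def2-TZVP//B3LYP-D3(BJ)/def2-SVP in the gas phase.

How far have the bond changes come there? Judged by how far the bond changes have come at the transition state, 30% on average (under 40% early, over 60% late), the transition state is early; the per cent of the stretch says where it lies on the way, which is another measure.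

And C5-C8 and N1-C2, further along the path: what do they measure? Once 48% of the stretch of the path in which the bonds change lies behind, the electronic energy at B3LYP-D3(BJ)/def2-SVP in the gas phase has come to 21.0 kcal/mol above the complex of the two partners; C5-C8 measures 2.11 Å (bond order 0.49), N1-C2 measures 2.05 Å (0.50).

The point at 48% of that stretch is not the path's end: its energy stands 57.8 kcal/mol above the minimum at the product end of the path. The calculation finds a reaction energy that comes to -36.8 kcal/mol between the minima at the two ends of the path, in electronic energy at B3LYP-D3(BJ)/def2-SVP in the gas phase.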